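Take the structures and read off what sits on the reacting atoms: `C[Si](C)(C)[C:5](=[CH2:6])[N-:2][N+:4]#[C:9]C>>C[Si](C)(C)[C:5]1=[N:2][N:4]=[C:9](C)[CH2:6]1`. As drawn, from left to right, this step is a 1,5-electrocyclisation of an N-vinyl nitrile imine.

What do you see at each end of the molecule? At one end stands C6, a methylene end with two hydrogens and nothing else. It is double-bonded to C5, and C5 carries the trimethylsilyl group, joined through silicon. At the other end stands C9, which bears a methyl group and is triply bonded to N4. Between these ends lie the two nitrogens: N2 is bonded to C5 and carries the formal negative charge, while N4 is bonded to N2 and carries the formal positive charge. So the reactant is an open chain of five heavy atoms, running C6, C5, N2, N4, C9, and it is neutral overall. Beyond its hydrogens, the chain bears two groups: the trimethylsilyl group on C5 and the methyl group on C9.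

What has to happen to the bonds? The two ends of the chain are joined: C9-C6 forms, and it is the one new bond of the step. N2-C5 rises to a double bond. C5-C6 drops to a single bond. C9-N4 drops from a triple to a double bond. N2-N4 is drawn as a single bond on both sides.

And what do you get? You get a neutral five-membered ring with two carbon-nitrogen double bonds and no formal charges. Its methylene carbon, C6, now links C5, with the trimethylsilyl group, to C9, with the methyl group.

Geometries from B3LYP-D3(BJ)/def2-SVP; on them electronic energies in the gas phase, barriers from the reactant at its lowest located minimum. -3.1 kcal/mol: by so much this step's barrier moves from B3LYP-D3(BJ)/def2-SVP, 16.7 kcal/mol, to ωB97M-V/def2-TZVP, 13.6 kcal/mol. Its class, 52 steps computed alike, has a median of -3.2 kcal/mol for that change, with eight of ten from -4.3 kcal/mol to -2.9 kcal/mol: this step lies inside that span. What to allow for on a next step of this class computed alike: 1.1 kcal/mol around the barrier at B3LYP-D3(BJ)/def2-SVP with the class's median added, as in eight of ten or more of these steps. For this step too the sum came within the allowance: 13.5 kcal/mol, 0.1 kcal/mol from its barrier at ωB97M-V/def2-TZVP; taken as it is, the barrier at B3LYP-D3(BJ)/def2-SVP misses that at ωB97M-V/def2-TZVP by 3.1 kcal/mol; this step is one of the 52 steps counted.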